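`FC(F)[CH2:8]/[CH:10]=[CH:1]\[CH:5]=[CH:11]/[CH:3]=[CH2:6]>>FC(F)/[CH:8]=[CH:10]/[CH:1]=[CH:5]\[CH:11]=[CH:3]/[CH3:6]`

`NC(=O)[CH2:8]/[CH:10]=[CH:1]\[CH:5]=[CH:11]/[CH:3]=[CH2:6]>>NC(=O)/[CH:8]=[CH:10]/[CH:1]=[CH:5]\[CH:11]=[CH:3]/[CH3:6]`

One class holds both reactions shown: taken from left to right as drawn, either one is a [1,7]-sigmatropic hydrogen shift.

The single change between the two structures is the group on C8: the difluoromethyl member has a difluoromethyl group there, and the carbamoyl member has a carbamoyl group. The left-hand side of each reaction is an open chain of seven carbons, running C8, C10, C1, C5, C11, C3, C6, with C8 a saturated carbon holding H8 and C6 a methylene end. The right-hand side is the same chain with the former H8 on C6, which is now a methyl end. For both members, H8-C6 is the new bond and H8-C8 is lost. C8-C10, C1-C5 and C11-C3 each rise to a double bond. C10-C1, C5-C11 and C3-C6 each drop to a single bond. The changed group sits directly on C8, an atom whose bonds change, on both sides of both reactions. On the left-hand side it shares that carbon with H8, and on the right-hand side that carbon is one end of the double bond C8-C10. C6 lies at the other end of the chain from the group.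

The reaction energies compared are electronic ones, for the gas phase; either member's reaction energy is a difference between the reactant and the product, each at its lowest located minimum: right-hand side less left-hand side; the structures of reactants and products were optimised once, at B3LYP-D3(BJ)/def2-SVP, and both levels use them; two reaction energies within 1.0 kcal/mol of each other are too close to call; otherwise the more negative one is named as the lower.

The difluoromethyl member's reaction energy at B3LYP-D3(BJ)/def2-SVP amounts to -0.8 kcal/mol, the carbamoyl member's to -5.1 kcal/mol: the carbamoyl member is lower in reaction energy by 4.3 kcal/mol.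

The difluoromethyl member has a reaction energy of -0.6 kcal/mol at ωB97M-V/def2-TZVP, the carbamoyl member one of -3.2 kcal/mol; the carbamoyl member's reaction energy is the lower of the two, by 2.6 kcal/mol.

The carbamoyl member's reaction energy less the difluoromethyl member's equals the energy of an exchange on paper, in which the carbamoyl member's reaction runs forwards and the difluoromethyl member's backwards.

On going from B3LYP-D3(BJ)/def2-SVP to ωB97M-V/def2-TZVP the reaction energy of the difluoromethyl member shifts by +0.2 kcal/mol, the one of the carbamoyl member by +1.9 kcal/mol; the difference reads -4.3 kcal/mol at B3LYP-D3(BJ)/def2-SVP and -2.6 kcal/mol at ωB97M-V/def2-TZVP and so changes by 1.7 kcal/mol.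

In this class, where 164 pairs of 66 reactions are counted, signs aside, the median is 0.7 kcal/mol for a reaction energy's shift and 1.2 kcal/mol for a difference's change, and 2.3 kcal/mol bounds the change in eight pairs out of ten; 96 pairs can be ranked at B3LYP-D3(BJ)/def2-SVP, and at ωB97M-V/def2-TZVP the ranking is unchanged in 80, reversed in none and lost, as too close, in 16; this pair is part of that count.

Looking ahead to the next pair of this class, the difference at B3LYP-D3(BJ)/def2-SVP serves as the estimate at ωB97M-V/def2-TZVP, to within 2.3 kcal/mol eight times out of ten; in 80 of the 96 ranked pairs the lower member stays the same; for a single reaction energy the median shift, 0.7 kcal/mol, is not above the 1.2 kcal/mol by which a difference changes; what is measured is the change of level, not the error of either level.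

Held against that rule, this pair's difference changes by 1.7 kcal/mol, within the rule's 2.3 kcal/mol; the carbamoyl member stays the lower member, at B3LYP-D3(BJ)/def2-SVP and at ωB97M-V/def2-TZVP.

How often such an estimate holds was counted on some computed cases of the class; for further cases it may hold less often.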